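The bonds at stake, by label, in `CC[C:1](C)=[C:6]=O.O=[C:8]=[CH:2]Br>>CC[C@@:1]1(C)[C:6](=O)[C@@H:2](Br)[C:8]1=O`: C1-C8 forms, C6-C2 forms, C1-C6 drops to a single bond, and C2-C8 drops to a single bond.

The step drawn here, read from left to right, is a [2+2] cycloaddition of two ketenes to a cyclobutane-1,3-dione.

One molecule is ethylmethylketene, `CC[C:1](C)=[C:6]=O`. C1 is its substituted end: it carries an ethyl group and a methyl group and shares a double bond with C6. C6 carries the oxygen through a second double bond, so C1, C6 and that oxygen form a chain of two cumulated double bonds. The other molecule is bromoketene, `O=[C:8]=[CH:2]Br`, and it has a chain of the same kind. C2 carries a bromine and one hydrogen and shares a double bond with C8, and C8 carries the oxygen.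

The pairing is crossed, and each new bond joins the substituted end of one molecule to the carbonyl carbon of the other. C1, with its ethyl and methyl groups, bonds to C8, the carbonyl carbon of the bromoketene. C2, with its bromine, bonds to C6, the carbonyl carbon of the ethylmethylketene. Each carbon-oxygen double bond stays as drawn, and every atom of both molecules ends up in the product.

What is new in `CC[C@:1]1(C)[C:8](=O)[C@H:2](Br)[C:6]1=O` is a four-membered carbon ring, running from C1 to C6 to C2 to C8 and back to C1. C1 is now a quaternary carbon bearing the ethyl and methyl groups, C2 is a ring carbon bearing bromine and hydrogen, and C6 and C8 are ring carbonyl carbons. C1 and C2 are both stereocentres, each drawn with a defined configuration.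

In this class two molecules meet at the saddle point; level, geometries and harmonic frequencies: B3LYP-D3(BJ)/def2-SVP, gas phase; both barriers count from the separated molecules.

The energy that vibrations keep at absolute zero, the zero-point energy, differs between starting point and saddle point: that difference is added.

This reaction's barrier: 4.5 kcal/mol in electronic energy, 6.0 kcal/mol with zero-point energy; the correction is +1.5 kcal/mol.

Over 99 counted reactions of the class: a median of +1.2 kcal/mol, +0.7 kcal/mol to +1.7 kcal/mol for four in five.

Among these reactions a correction of +1.2 kcal/mol brought the electronic barrier to the one with zero-point energy, within a margin of 0.5 kcal/mol, in at least four cases in five.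

4.5 kcal/mol plus 1.2 kcal/mol makes 5.7 kcal/mol; computed: 6.0 kcal/mol; the gap, 0.3 kcal/mol, lies inside the margin.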